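Let us put the step on the board and see what sits where: `N#C[C@H:8]1[C:5](=O)[CH:7]=[C:1]1F>>N#C/[CH:8]=[C:1](\F)[CH:7]=[C:5]=O`. The reactant is a four-membered ring. C8 carries the cyano group and one hydrogen, C5 next to it is the carbonyl carbon, C1 carries the fluorine, and C7 carries one hydrogen. Reading across the arrow, C5-C8 breaks, C1-C8 rises to a double bond, C7-C1 drops to a single bond and C5-C7 rises to a double bond.

As drawn, from left to right, this step is an electrocyclic ring opening of a cyclobutenone to a vinylketene.

What should we expect from the structures alone? The forecaster reasoned that opening the ring pays back the cost of breaking a carbon-carbon sigma bond. It thought the cyano group on C8 should help a little by delocalizing the change at that carbon. The forecaster judged that the fluorine on C1 should hardly alter the barrier. It reasoned that the carbonyl at C5 should ease the climb. For the far end of the step, the forecaster thought that a ketene is not especially stable next to a ring carbonyl. It expected the parent opening to be mildly uphill, and it reasoned that conjugation through the cyano group should pull this back toward neutrality. The forecaster concluded that the step should still end uphill.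

Before we write an energy on the board, we settle one convention: barriers are counted from the reactant at its lowest located minimum; unless something else is named they are given in electronic energy, in the gas phase, at ωB97M-V/def2-TZVP//B3LYP-D3(BJ)/def2-SVP. The calculation arrives at a barrier of 18.6 kcal/mol in electronic energy above the reactant at its lowest located minimum at ωB97M-V/def2-TZVP//B3LYP-D3(BJ)/def2-SVP in the gas phase. The blind forecast of 27.0 kcal/mol for the barrier in electronic energy above the reactant at its lowest located minimum at ωB97M-V/def2-TZVP//B3LYP-D3(BJ)/def2-SVP in the gas phase lies 8.4 kcal/mol over the calculated value.

Where else can we start counting? The path has a starting point of its own, and from it we read a barrier of 18.6 kcal/mol in electronic energy above the minimum at the reactant end of the path at ωB97M-V/def2-TZVP//B3LYP-D3(BJ)/def2-SVP in the gas phase.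

Now we keep the geometries and change the method. Keeping the structures of the saddle point and of the minima on both sides as B3LYP-D3(BJ)/def2-SVP gave them, the barrier in electronic energy above the reactant at its lowest located minimum in the gas phase is 14.6 kcal/mol at B3LYP-D3(BJ)/def2-SVP, 14.9 kcal/mol at B3LYP/6-31G(d), 18.9 kcal/mol at M06-2X/6-31G(d), 16.4 kcal/mol at PBE0-D3(BJ)/def2-TZVP and 18.6 kcal/mol at ωB97M-V/def2-TZVP. Let us take the comparisons one at a time. To begin with, set against B3LYP-D3(BJ)/def2-SVP, B3LYP/6-31G(d)//B3LYP-D3(BJ)/def2-SVP moves the barrier, counted from the reactant at its lowest located minimum, by 0.3 kcal/mol, which counts as about the same, both in electronic energy in the gas phase. Next on the board, set against B3LYP-D3(BJ)/def2-SVP, PBE0-D3(BJ)/def2-TZVP//B3LYP-D3(BJ)/def2-SVP raises the barrier, counted from the reactant at its lowest located minimum, by 1.8 kcal/mol, both in electronic energy in the gas phase. The third comparison is this one: set against B3LYP-D3(BJ)/def2-SVP, M06-2X/6-31G(d)//B3LYP-D3(BJ)/def2-SVP raises the barrier, counted from the reactant at its lowest located minimum, by 4.2 kcal/mol, both in electronic energy in the gas phase.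

Last, we put a surrounding medium around the molecule. Going from the gas phase to a conductor-like polarizable continuum model of toluene at B3LYP-D3(BJ)/def2-SVP, in electronic energy, moves the barrier, counted from the reactant at its lowest located minimum, by 0.3 kcal/mol, which counts as about the same. With a second model for that solvent, going from the gas phase to the SMD (solvation model based on density) continuum model of toluene at B3LYP-D3(BJ)/def2-SVP, in electronic energy, moves the barrier, counted from the reactant at its lowest located minimum, by 0.9 kcal/mol, which counts as about the same. Changing the solvent, going from the gas phase to a conductor-like polarizable continuum model of acetonitrile at B3LYP-D3(BJ)/def2-SVP, in electronic energy, moves the barrier, counted from the reactant at its lowest located minimum, by 0.4 kcal/mol, which counts as about the same.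

Where does the step lead? The path closes with a reaction energy of -6.4 kcal/mol in electronic energy between the minima at the two ends of the path at ωB97M-V/def2-TZVP//B3LYP-D3(BJ)/def2-SVP in the gas phase. We also note a reaction energy of -9.6 kcal/mol in electronic energy between the minima at the two ends of the path at B3LYP-D3(BJ)/def2-SVP in the gas phase. We add a reaction energy of -8.3 kcal/mol in electronic energy between the separate, relaxed molecules of the two sides at ωB97M-V/def2-TZVP//B3LYP-D3(BJ)/def2-SVP in the gas phase. The blind forecast of 4.0 kcal/mol for the reaction energy in electronic energy between the separate, relaxed molecules of the two sides at ωB97M-V/def2-TZVP//B3LYP-D3(BJ)/def2-SVP in the gas phase lies 12.3 kcal/mol over the calculated value.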